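What do the drawn structures say before any energy is known? In `C[Si](C)(C)[C:6]#[N+:4][O-:2]` a trimethylsilyl group sits on C6, which is drawn triply bonded to N4, and N4 carries the formal positive charge beside the negative O2. In `C[C:1]1=[CH:7]C1` the three-membered ring holds the double bond C7-C1. C1 bears a methyl group and C7 bears a hydrogen. C6-C7 forms and O2-C1 forms, giving `C[C@:1]12C[C@H:7]1[C:6]([Si](C)(C)C)=[N:4][O:2]2`. C7-C1 drops to a single bond and C6-N4 drops to a double bond in the same step.

What would one guess from that alone? The forecaster reasoned that the ring's double bond is already bent toward the shape that the addition needs. It reasoned that the distortion cost would therefore be prepaid for the larger part, so the barrier should lie below that of an ordinary alkene with the same partner. The silyl group was expected to add only a small cost. For the reaction energy the forecaster argued that two pi bonds would be traded for two sigma bonds. It expected the change from cyclopropene to cyclopropane to release further energy, while the fused product would keep some of it.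

Which barrier is meant has to be fixed before a number can answer anything: barriers are counted from the separated molecules; unless something else is named they are given in electronic energy, in the gas phase, at ωB97M-V/def2-TZVP//B3LYP-D3(BJ)/def2-SVP. For the saddle point, where the reacting atoms form a ring of five atoms, the calculation finds a 14.6 kcal/mol barrier in electronic energy above the separated molecules at ωB97M-V/def2-TZVP//B3LYP-D3(BJ)/def2-SVP in the gas phase. On the height of the climb, the blind forecast of 7.5 kcal/mol for the barrier in electronic energy above the separated molecules at ωB97M-V/def2-TZVP//B3LYP-D3(BJ)/def2-SVP in the gas phase came out 7.1 kcal/mol too low. The blind forecast of -62.0 kcal/mol for the reaction energy in electronic energy between the separate, relaxed molecules of the two sides at ωB97M-V/def2-TZVP//B3LYP-D3(BJ)/def2-SVP in the gas phase came out 2.6 kcal/mol too low.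

How firm is the barrier when the same geometries are handed to other levels? Side by side, with the saddle point and the minima on both sides kept as optimised at B3LYP-D3(BJ)/def2-SVP, the barrier in electronic energy above the separated molecules in the gas phase comes to 10.3 kcal/mol at B3LYP-D3(BJ)/def2-SVP, 14.1 kcal/mol at M06-2X/6-31G(d), 12.8 kcal/mol at PBE0-D3(BJ)/def2-TZVP, 16.9 kcal/mol at ωB97X-D/def2-TZVP and 14.6 kcal/mol at ωB97M-V/def2-TZVP. Each can also be stated as a shift. Set against B3LYP-D3(BJ)/def2-SVP, PBE0-D3(BJ)/def2-TZVP//B3LYP-D3(BJ)/def2-SVP raises the barrier, counted from the separated molecules, by 2.4 kcal/mol, both in electronic energy in the gas phase. Set against B3LYP-D3(BJ)/def2-SVP, M06-2X/6-31G(d)//B3LYP-D3(BJ)/def2-SVP raises the barrier, counted from the separated molecules, by 3.7 kcal/mol, both in electronic energy in the gas phase. Set against B3LYP-D3(BJ)/def2-SVP, ωB97X-D/def2-TZVP//B3LYP-D3(BJ)/def2-SVP raises the barrier, counted from the separated molecules, by 6.5 kcal/mol, both in electronic energy in the gas phase.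

What does a surrounding medium do to the number? For the first model of acetonitrile, going from the gas phase to a conductor-like polarizable continuum model of acetonitrile at B3LYP-D3(BJ)/def2-SVP, in electronic energy, moves the barrier, counted from the separated molecules, by 0.9 kcal/mol, which counts as about the same. With the second, going from the gas phase to the SMD (solvation model based on density) continuum model of acetonitrile at B3LYP-D3(BJ)/def2-SVP, in electronic energy, moves the barrier, counted from the separated molecules, by 1.0 kcal/mol, which counts as about the same. Turning to toluene, going from the gas phase to a conductor-like polarizable continuum model of toluene at B3LYP-D3(BJ)/def2-SVP, in electronic energy, moves the barrier, counted from the separated molecules, by 0.5 kcal/mol, which counts as about the same. Going from the gas phase to the SMD (solvation model based on density) continuum model of toluene at B3LYP-D3(BJ)/def2-SVP, in electronic energy, raises the barrier, counted from the separated molecules, by 1.4 kcal/mol.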